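`C[CH:5]([CH:9]=O)[C:3](O)(O)[OH:1]`

The bonds C9-O1, C5-C9 and C3-O1 are the ones to make and break in `C[CH:5]([CH:9]=O)[C:3](O)(O)[OH:1]>>C[CH:5]=[C:3](O)O.O=[CH:9][OH:1]`.

In this step a carbon-oxygen bond forms, a carbon-carbon bond breaks, a carbon-oxygen bond breaks and a carbon-carbon single bond becomes a double bond; the steps of its class, steps that start from one molecule, taken from two public data sets and computed anew, all share this pattern of bonds between the same elements.

For the class it counts which bonds change and which of them share an atom, nothing else in the molecule; no member has more than 10 non-hydrogen atoms.

What is the starting molecule? Its C3 carries three hydroxyl groups and is joined to C5, and O1 is the oxygen of one of those hydroxyl groups, with its hydrogen on it. C5 carries a methyl group and a hydrogen and is also joined to C9. C9 is an aldehyde carbon, with one hydrogen and a double bond to its own oxygen.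

What changes at each carbon? At C9, the new bond C9-O1 forms and C5-C9 breaks. At C3, C3-O1 breaks and C3-C5 rises to a double bond.

What ring do the reacting atoms make? At the saddle point O1, C3, C5 and C9 form a ring of four atoms.

What comes out? Two molecules. One is formic acid, in which C9 now bears O1 as its hydroxyl group. The other is an alkene with the new double bond C3-C5, in which C3 now bears two hydroxyl groups and C5 a methyl group and a hydrogen.

Measured from the minimum at the reactant end of the path, the two barriers share one level, B3LYP-D3(BJ)/def2-SVP in the gas phase, which also gave geometries and harmonic frequencies; in this class one molecule passes through the saddle point.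

The energy that vibrations keep at absolute zero, the zero-point energy, differs between starting point and saddle point: that difference is added to the electronic barrier.

This step's barrier is 47.1 kcal/mol in electronic energy and 46.4 kcal/mol with zero-point energy: a correction of -0.7 kcal/mol.

Among 325 steps of this class the correction runs from -4.3 kcal/mol to -2.0 kcal/mol in four cases of five, with -3.1 kcal/mol as its median; the step told here lies over that range.

Taking 3.1 kcal/mol off the electronic barrier of each of these steps gave the one with zero-point energy to within 1.2 kcal/mol in at least four cases in five: the margin to keep.

Tried on this step: 47.1 kcal/mol with 3.1 kcal/mol taken off comes to 44.0 kcal/mol; the calculation gives 46.4 kcal/mol: 2.4 kcal/mol off, outside the margin.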